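In `CO[C:6]1=[CH:7][CH:5]=[CH:4]CC1.CC(=O)[C:9]#[C:1]C(F)(F)F>>CO[C@@:6]12CC[C@@H:4]([CH:5]=[CH:7]1)[C:9](C(C)=O)=[C:1]2C(F)(F)F`, a six-membered ring bears a methoxy group on C6 and holds the double bonds C6-C7 and C5-C4, while two methylene groups join C4 back to C6. On the alkyne, C9 bears an acetyl group and C1 bears a trifluoromethyl group. Reading across the arrow, C6-C1 forms and C4-C9 forms, so the methoxy-bearing carbon meets the trifluoromethyl-bearing carbon and C4 meets the acetyl-bearing carbon. In the product, C7-C5 rises to a double bond, and C6-C7 and C5-C4 drop to single bonds. The triple bond between C1 and C9 is drawn there as a double bond.

The step drawn here, read from left to right, is a Diels-Alder reaction with an alkyne as the dienophile. Turning an acyl group about its bond to the alkyne carbon can give more than one saddle point, and only one of them is given here, so its barrier is not shown to be the lowest; in a check of twelve reactions of ester and ketone alkynes (b3lyp-d3bj with def2-svp, three starts each, one group turned) two or three were found, the next about as high as the lowest on ten.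

From the structures one would expect the methoxy group to push electron density into the diene and raise its occupied frontier orbital. The acetyl and trifluoromethyl groups should pull density out of the alkyne and lower its empty frontier orbital. The forecaster reasoned that this small frontier gap would place the barrier below that of an unactivated diene and alkyne. It reasoned that the larger orbital coefficients on C4 and C1 would favour the opposite pairing of the ends. It judged this path to be the less favoured regioisomer, and it expected a barrier somewhat above that of the best pairing. The forecaster reasoned that trading two pi bonds for two sigma bonds would make the step downhill, and that an alkyne would gain more from this than an alkene. It assumed that the new bicyclic skeleton and the lost conjugation of the methoxy group would take back part of that gain.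

How high the climb is depends on how it is counted, and here energies are given in electronic energy at ωB97M-V/def2-TZVP//B3LYP-D3(BJ)/def2-SVP in the gas phase and a barrier is counted from the separated molecules, unless something else is named. The calculation gives a 12.3 kcal/mol barrier at ωB97M-V/def2-TZVP//B3LYP-D3(BJ)/def2-SVP in the gas phase, in electronic energy, above the separated molecules. The blind forecast of 15.0 kcal/mol for the barrier in electronic energy above the separated molecules at ωB97M-V/def2-TZVP//B3LYP-D3(BJ)/def2-SVP in the gas phase was 2.7 kcal/mol too high.

The starting point of the count is the first choice behind that number. The same saddle point carries a 19.4 kcal/mol barrier at ωB97M-V/def2-TZVP//B3LYP-D3(BJ)/def2-SVP in the gas phase, in electronic energy, above the complex of the two partners. Counted from the complex of the two partners the barrier in electronic energy at B3LYP-D3(BJ)/def2-SVP in the gas phase is 10.6 kcal/mol higher than counted from the separated molecules. The depth of the complex is no sharp number here: in a double-zeta basis close partners borrow each other's basis functions, and that lowers both the complex and the transition state by a few kcal/mol against the separated molecules.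

The level of theory is the second choice, and the structures stay untouched while it changes. Across the series, level after level on the same structures (the saddle point and the minima on both sides, from B3LYP-D3(BJ)/def2-SVP), the barrier in electronic energy above the separated molecules in the gas phase reads 4.3 kcal/mol at B3LYP-D3(BJ)/def2-SVP, 3.7 kcal/mol at B3LYP-D3(BJ)/6-31G(d), 8.7 kcal/mol at PBE0-D3(BJ)/def2-TZVP, 12.3 kcal/mol at ωB97X-D/6-311+G(d,p) and 12.3 kcal/mol at ωB97M-V/def2-TZVP. From B3LYP-D3(BJ)/def2-SVP to B3LYP-D3(BJ)/6-31G(d)//B3LYP-D3(BJ)/def2-SVP the barrier, counted from the separated molecules, moves by 0.6 kcal/mol: the two values count as about the same; both barriers are in electronic energy in the gas phase. Next in the comparison, from B3LYP-D3(BJ)/def2-SVP to PBE0-D3(BJ)/def2-TZVP//B3LYP-D3(BJ)/def2-SVP the barrier, counted from the separated molecules, rises by 4.4 kcal/mol; both barriers are in electronic energy in the gas phase. From B3LYP-D3(BJ)/def2-SVP to ωB97X-D/6-311+G(d,p)//B3LYP-D3(BJ)/def2-SVP the barrier, counted from the separated molecules, rises by 8.0 kcal/mol; both barriers are in electronic energy in the gas phase.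

What remains is where the step leads. The step has a -51.5 kcal/mol reaction energy at ωB97M-V/def2-TZVP//B3LYP-D3(BJ)/def2-SVP in the gas phase, in electronic energy, between the separate, relaxed molecules of the two sides. The blind forecast of -45.0 kcal/mol for the reaction energy in electronic energy between the separate, relaxed molecules of the two sides at ωB97M-V/def2-TZVP//B3LYP-D3(BJ)/def2-SVP in the gas phase was 6.5 kcal/mol too high. The path has a -44.4 kcal/mol reaction energy at ωB97M-V/def2-TZVP//B3LYP-D3(BJ)/def2-SVP in the gas phase, in electronic energy, between the minima at the two ends of the path. It also has a -40.7 kcal/mol reaction energy at B3LYP-D3(BJ)/def2-SVP in the gas phase, in electronic energy, between the minima at the two ends of the path.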